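I start with what is drawn. The azide `COC[N:8]=[N+:3]=[N-:6]` has a methoxymethyl group on N8. N3 stands in the middle of the chain, and N6 at its end carries no group. The alkene `C/[CH:4]=[CH:5]/CO` has a methyl group on C4 and a hydroxymethyl group on C5, and I read these two groups as trans across the double bond. Both ends of the azide can reach both ends of the alkene. That is the fork, and it has two branches. I write them down one at a time.

Path 2 is `COC[N:8]=[N+:3]=[N-:6].C/[CH:4]=[CH:5]/CO>>COC[N:8]1[N:3]=[N:6][C@@H:4](C)[C@@H:5]1CO`. There N8-C5 forms and N6-C4 forms. The methoxymethyl nitrogen lands on the carbon with the hydroxymethyl group. Path 1 is `COC[N:8]=[N+:3]=[N-:6].C/[CH:4]=[CH:5]/CO>>COC[N:8]1[N:3]=[N:6][C@@H:5](CO)[C@@H:4]1C`. There N8-C4 forms and N6-C5 forms. The methoxymethyl nitrogen lands on the carbon with the methyl group. On each path N8-N3 drops to a single bond and C4-C5 drops to a single bond. Each product has a five-membered ring of three nitrogens and two carbons. The labels stay the same across both branches. C4 is always the methyl carbon, and C5 is always the hydroxymethyl carbon. N8 is always the substituted nitrogen, and N6 is always the bare one. What differs is which end meets which. I fix that and move on.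

What should the structures alone suggest? The forecaster reasoned that neither group would conjugate with the double bond. It judged that the electronic pull on the two alkene carbons would roughly cancel. It reasoned that size would then decide between the paths. To the forecaster the hydroxymethyl group was somewhat larger than the methyl group. The forecaster pictured the two largest groups side by side on path 2. On path 1 those groups should stand on non-adjacent ring positions. The forecaster expected that path 1 would have the lower barrier, and it guessed a size for the gap.

The setting, unless another is named: electronic energy, ωB97M-V/def2-TZVP//B3LYP-D3(BJ)/def2-SVP, the gas phase, with a barrier measured from the separated molecules. On the order of the two barriers, the blind forecast that path 1 would have the lower barrier does not hold: the barrier in electronic energy above the separated molecules at ωB97M-V/def2-TZVP//B3LYP-D3(BJ)/def2-SVP in the gas phase on path 2, 16.5 kcal/mol, is lower than that on path 1, 19.1 kcal/mol. The blind forecast of 1.2 kcal/mol for the gap by which path 1 would lie below the other, both barriers taken in electronic energy above the separated molecules at ωB97M-V/def2-TZVP//B3LYP-D3(BJ)/def2-SVP in the gas phase, came out 3.8 kcal/mol too large.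

Next I walk each path to its transition state. There the reacting atoms form a ring of five atoms on each path. I ask one thing at each saddle point: how far have the new bonds come? Bond orders are Wiberg bond orders in the IAO basis and charges are IAO charges, at B3LYP-D3(BJ)/def2-SVP. I take path 2 now. N8-C5 has made 28% of its change in bond order at the transition state of path 2, and N6-C4 has made 34% of its change in bond order. I take path 1 the same way. N8-C4 has made 31% of its change in bond order at the transition state of path 1, and N6-C5 has made 36% of its change in bond order. The transition state is early in both paths.

Now I can state the outcome of the fork. Path 2 is favoured over path 1, of the paths computed. As for the size of that gap, the barrier in electronic energy above the separated molecules at ωB97M-V/def2-TZVP//B3LYP-D3(BJ)/def2-SVP in the gas phase of path 2 lies 2.6 kcal/mol below that of path 1.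

What sets the two transition states apart? I go atom by atom around the forming ring. I begin at the substituted nitrogen: the charge on N8 at the transition state of path 1, -0.23 e, and that at the transition state of path 2, -0.25 e, are about the same. At the bare nitrogen, path 2 shows a charge of -0.17 e on N6 at the transition state of path 2, and path 1 shows a charge of -0.19 e on N6 at the transition state of path 1. I move to the alkene carbons. On path 2 I read a charge of -0.10 e on C5 at the transition state of path 2 and a charge of -0.13 e on C4. On path 1 I read a charge of -0.08 e on C4 at the transition state of path 1 and a charge of -0.16 e on C5.

I also want the other end of each path. Path 2 comes to a reaction energy of -37.7 kcal/mol in electronic energy between the separate, relaxed molecules of the two sides at ωB97M-V/def2-TZVP//B3LYP-D3(BJ)/def2-SVP in the gas phase on path 2. Path 1 comes to a reaction energy of -36.7 kcal/mol in electronic energy between the separate, relaxed molecules of the two sides at ωB97M-V/def2-TZVP//B3LYP-D3(BJ)/def2-SVP in the gas phase on path 1.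

The last thing I check is the pair of barriers once more: the barrier in electronic energy above the separated molecules at B3LYP-D3(BJ)/def2-SVP in the gas phase on path 1, 12.0 kcal/mol, is higher than that on path 2, 8.1 kcal/mol.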